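Look at the board and read the step as drawn: `C[N-:1][N+:5]#[C:8]C(F)(F)F.C[C:2](C)=[CH:4][N+](=O)[O-]>>C[N:1]1[N:5]=[C:8](C(F)(F)F)[C:2](C)(C)[C@H:4]1[N+](=O)[O-]`. The forecaster's first thought was that the nitro group on C4 should pull electron density out of the alkene. What should that do to C4? The forecaster mistook C4 for the electrophilic end, which in this nitroalkene is the far carbon, C2, and so reasoned that C4 would be the natural landing site for the electron-rich N1.

Now look at the other end of the alkene. C2 carries two methyl groups. C8, the carbon it must reach, carries the trifluoromethyl group. The forecaster judged that pairing to be the less favourable contact. Which contact should then be the tighter one at the saddle point? The forecaster concluded that N1-C4 should be the shorter contact, and that C8-C2 should stay clearly longer.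

What about the height of the climb? The forecaster reasoned that the electronic part should stay moderate for a reactive dipole. It argued that bringing two molecules together should cost entropy, and that the contact at C8-C2 should add to the bill. And where on the path should the saddle point sit? The forecaster concluded that both forming bonds would still be long at that point, and that the transition state should lie on the early side.

Before any number, fix what the drawing alone tells you. N1 bears a methyl group and is bonded to N5, and N5 is bonded to C8. Two new bonds must form, C8-C2 and N1-C4. The product is a five-membered ring.

As drawn, from left to right, this step is a 1,3-dipolar cycloaddition of a nitrile imine to an alkene.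

Partner A is `C[N-:1][N+:5]#[C:8]C(F)(F)F`, which bears N1, N5 and C8, and partner B is `C[C:2](C)=[CH:4][N+](=O)[O-]`, which bears C2 and C4.

From here on you are reading computed numbers. How long are the two contacts at the saddle point? The optimised structure has C8-C2 at 2.21 Å at the transition state; the forecast of 2.45 Å for C8-C2 was 0.24 Å too long. Then the nitrogen end: the same structure has N1-C4 at 2.51 Å. The forecast of 2.15 Å for N1-C4 was 0.36 Å too short. For scale, take C8-C2 at 1.53 Å at the product end of the path and N1-C4 at 1.42 Å.

Is this structure really a saddle point? It has a single imaginary frequency of 310i cm-1. How is that motion shared out between the two contacts? C8-C2 makes up 62% of the stretching of the two forming bonds in the imaginary mode, while N1-C4 makes up 38% of the stretching of the two forming bonds in the imaginary mode.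

Lengths are one ruler. Bond orders are a second one, and charges are IAO charges and bond orders are Wiberg bond orders in the IAO basis, at B3LYP-D3(BJ)/def2-SVP. On that ruler the transition state has C8-C2 with a bond order of 0.30 at the transition state and N1-C4 with a bond order of 0.17. Inside the partners, the same structure has C2-C4 with a bond order of 1.50 and N1-N5 with a bond order of 1.56. How far have the two forming bonds come, then? C8-C2 has covered 31% of the way to its product bond order, and N1-C4 has covered 17% of the way to its product bond order. The two forming bonds have made 24% of their change in bond order on average, and the calculation assigns a synchronicity of 0.69 at the transition state. The blind forecast that the transition state would be early holds: the saddle point is early. And how many stages does the path have? The path has a single stage.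

Does charge pass between the partners on the way up? Partner A has given up 0.12 e of charge at the transition state, and partner B has taken up 0.12 e of charge at the transition state.

Now for the energies, and one convention comes first: unless something else is named, barriers are counted from the separated molecules and given in free energy (low modes after Grimme, 1 atm), in the gas phase, at ωB97M-V/def2-TZVP//B3LYP-D3(BJ)/def2-SVP. Bending each partner into its saddle-point shape has a price, so take them one at a time. Partner A shows an electronic distortion energy of partner A of 10.0 kcal/mol at B3LYP-D3(BJ)/def2-SVP in the gas phase. Partner B shows an electronic distortion energy of partner B of 8.1 kcal/mol at B3LYP-D3(BJ)/def2-SVP in the gas phase. What do the two bent partners give back to each other? The calculation puts that at an electronic interaction energy of -19.7 kcal/mol between the two distorted partners at the transition state at B3LYP-D3(BJ)/def2-SVP in the gas phase.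

Where does the whole step end up? The product side lies at a reaction energy of -53.7 kcal/mol at ωB97M-V/def2-TZVP//B3LYP-D3(BJ)/def2-SVP in the gas phase, in free energy (low modes after Grimme, 1 atm), between the separate, relaxed molecules of the two sides. And the climb itself? It comes out as a 20.5 kcal/mol barrier at ωB97M-V/def2-TZVP//B3LYP-D3(BJ)/def2-SVP in the gas phase, in free energy (low modes after Grimme, 1 atm), above the separated molecules, and the blind forecast of 25.0 kcal/mol for the barrier in free energy (low modes after Grimme, 1 atm) above the separated molecules at ωB97M-V/def2-TZVP//B3LYP-D3(BJ)/def2-SVP in the gas phase was 4.5 kcal/mol too high.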